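At the reactant end of the path, before any bond has started to change, there is one molecule with one ring, and the step as drawn runs `CC(=O)OC[C:7]1=[C:3](C)[N:10](C)[C:2](=[O:9])[C:8]1=[O:5]>>CC(=O)OC[C:7](/[C:3](C)=[N:10]/C)=[C:8]=[O:5].[C-:2]#[O+:9]`.

As drawn, from left to right, this step is a loss of carbon monoxide from a pyrrole-2,3-dione to an imidoylketene.

What is the molecule at this end? The reactant `CC(=O)OC[C:7]1=[C:3](C)[N:10](C)[C:2](=[O:9])[C:8]1=[O:5]` has a five-membered ring of four carbon atoms and one nitrogen atom. Going round the ring, the atoms are C7, C3, N10, C2 and C8, and C8 closes the ring by its bond to C7. C7 and C3 share the one double bond of the ring. C2 and C8 are neighbouring carbonyl carbons: C2 carries O9, and C8 carries O5. C2 is bonded to N10 as well, which makes it an amide carbonyl carbon.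

What sits on the reacting atoms? N10 carries a methyl group. C3, its neighbour in the ring, carries a second methyl group. C7 carries an acetoxymethyl group, a methylene joined to the oxygen atom of an ester group. C2 and C8 carry no group besides their oxygen atoms. The ester group stands outside the ring and is drawn the same on both sides of the arrow.

Which bonds break? N10-C2 breaks, and C2-C8 breaks. These are the two ring bonds at C2, so the ring opens and C2 goes off with O9 as a molecule of its own. No new bond forms between atoms that were apart in the reactant.

What happens to the bonds that stay? C2-O9 rises to a triple bond in `[C-:2]#[O+:9]`, which is drawn with a formal negative charge on C2 and a formal positive charge on O9. In the other fragment, N10-C3 rises to a double bond, C7-C3 drops to a single bond, and C8-C7 rises to a double bond.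

What stands at the product end? The second product is `C/[N:10]=[C:3](\C)[C:7](=[C:8]=[O:5])COC(C)=O`, which holds no ring. N10, C3, C7 and C8 now form an open chain. N10 and C3 make up the imine group, each with its methyl group in place. C7 still carries the acetoxymethyl group, and C7, C8 and O5 make up the ketene group.

Energies are electronic, at B3LYP-D3(BJ)/def2-SVP in the gas phase, counted from the minimum at the reactant end of the path; how far a bond has come means the share made of its change in Wiberg bond order between the path's two ends. The step has a barrier of 51.0 kcal/mol and a reaction energy of +43.1 kcal/mol. At the saddle point N10-C2 measures 2.14 Å (bond order 0.29) and C2-C8 measures 2.38 Å (bond order 0.18).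

The 182 steps of its class, computed alike, have a median of 74% for how far the two breaking bonds have come at the saddle point, and eight of ten lie between 71% and 77%; here it is 78% on the mean: this step lies at the upper edge of that span, within a point of its end. Cut in two at their median reaction energy, +37.8 kcal/mol, these steps part so: the less uphill half has its saddle points at a median of 73%, the other half at 75%: in this class the bonds have come less far at the saddle points of the less uphill steps; this step is of the more uphill half. Three classes computed alike, in the order of their median reaction energies, each with that median and with the median of how far the bonds have come at its saddle points: a [4+2] cycloaddition of an alpha-oxoketene with an alkyne to a 4H-pyran-4-one, 244 steps: -58.4 kcal/mol, 24%; a cycloreversion of a primary ozonide to a carbonyl oxide and a carbonyl compound, 32 steps: -10.1 kcal/mol, 54%; this step's class, 182 steps: +37.8 kcal/mol, 74%. Within 3 points of the median of this step's class: there lie eight of ten or more of its steps, and so much a next step of the class has to allow for; less far the less uphill that next step is. With the geometries unchanged, a better level, ωB97M-V/def2-TZVP, gives this step a reaction energy of +34.6 kcal/mol. At ωB97M-V/def2-TZVP the median reaction energy for this step's class would be about +29 kcal/mol in place of +37.8 kcal/mol.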